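`CC(C)(C)[C:3]1=[C:7](C(F)(F)F)[C:10](=[O:1])[C:8](=[O:5])[O:6]1>>CC(C)(C)[C:3]([C:7](C(F)(F)F)=[C:10]=[O:1])=[O:6].[C-:8]#[O+:5]`

`CC(=O)[C:7]1=[C:3](C(C)(C)C)[O:6][C:8](=[O:5])[C:10]1=[O:1]>>CC(=O)[C:7]([C:3](C(C)(C)C)=[O:6])=[C:10]=[O:1].[C-:8]#[O+:5]`

As drawn, from left to right, either reaction is a loss of carbon monoxide from a furan-2,3-dione to an alpha-oxoketene.

One group separates the two structures: C7 carries a trifluoromethyl group in the trifluoromethyl member and an acetyl group in the acetyl member. The rest of the drawing is common to both. Each starting material is a five-membered ring with one oxygen in it. Walking round it from the ring oxygen O6, you meet C3, which carries a tert-butyl group, then C7, joined to C3 by the ring's carbon-carbon double bond, then the ketone carbon C10 with O1, then the lactone carbon C8 with O5, which closes back onto O6. Two bonds break, O6-C8 and C8-C10, and none forms. That cuts C8 out of the ring with its oxygen O5, and the pair leaves as carbon monoxide, with C8-O5 rising to a triple bond. What remains is an open chain. O6 stays on C3, and O6-C3 rises to a double bond, giving a ketone that keeps the tert-butyl group. C7-C3 drops to a single bond, and C10-C7 rises to a double bond, so C7, C10 and O1 make up the ketene unit of the second product. The varied group sits on C7, which is in neither breaking bond; C7 is next door to C10, one end of C8-C10, and the group stays on C7 in the ketene.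

A gap is called only where it is larger than 1.0 kcal/mol; one set of geometries, from B3LYP-D3(BJ)/def2-SVP, serves both levels; the two barriers have the same kind of zero: the reactant at its lowest located minimum; the kind of energy and the medium stay the same throughout: electronic energy, in the gas phase.

The trifluoromethyl member comes to a barrier of 33.4 kcal/mol at B3LYP-D3(BJ)/def2-SVP, the acetyl member to one of 33.2 kcal/mol, a gap of 0.2 kcal/mol: too close to call.

The barriers at B3LYP-D3(BJ)/def2-TZVP are 30.1 kcal/mol for the trifluoromethyl member and 29.0 kcal/mol for the acetyl member: the two lie 1.1 kcal/mol apart, and the acetyl member has the lower barrier.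

The trifluoromethyl member's barrier moves by -3.3 kcal/mol from B3LYP-D3(BJ)/def2-SVP to B3LYP-D3(BJ)/def2-TZVP, the acetyl member's by -4.2 kcal/mol; the gap, the acetyl member's barrier less the trifluoromethyl member's, goes from -0.2 kcal/mol to -1.1 kcal/mol: a move of 0.9 kcal/mol.

With 391 pairs of 284 reactions of this class counted, a single barrier moves by a median of 3.5 kcal/mol, the gap of a pair by a median of 0.2 kcal/mol, signs left aside; eight of ten gaps stay within 0.7 kcal/mol; of the 226 pairs with a called gap at B3LYP-D3(BJ)/def2-SVP the order is the same at B3LYP-D3(BJ)/def2-TZVP for 209, the other way round for none and too close to call for 17; the class's count takes in this pair too.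

For a further pair of this class, the gap at B3LYP-D3(BJ)/def2-SVP stands for the gap at B3LYP-D3(BJ)/def2-TZVP, give or take 0.7 kcal/mol in eight cases of ten; a single barrier is another matter: its median move, 3.5 kcal/mol, is at least twice the gap's, 0.2 kcal/mol; these numbers are on the change of level alone, not on how true either level is.

Worked on this pair: a move of 0.9 kcal/mol, beyond the allowance of 0.7 kcal/mol; and an order that cannot be called at B3LYP-D3(BJ)/def2-SVP is called at B3LYP-D3(BJ)/def2-TZVP: the lower barrier is the acetyl member's.

How often such an estimate holds was counted on some computed cases of the class; for further cases it may hold less often.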